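The reaction `C1CC1[N+:2](=[CH2:1])[O-:9].C[C:8](C)=[CH:6]C(F)(F)F>>C[C:8]1(C)[O:9][N:2](C2CC2)[CH2:1][C@@H:6]1C(F)(F)F` joins the nitrone `[CH2:1]=[N+:2]([O-:9])C1CC1` to the alkene `C[C:8](C)=[CH:6]C(F)(F)F`. In the nitrone, C1 is the methylene end, O9 is the oxygen, and N2 between them carries the cyclopropyl ring. In the alkene, C6 bears the trifluoromethyl group and C8 bears two methyl groups. Two bonds form, C1-C6 and O9-C8, and a ring of five atoms closes. The second member starts from `[CH2:1]=[N+:2]([O-:9])CC` and the same alkene: an ethyl group stands on N2 in place of the cyclopropyl ring. The change thus sits on N2, directly beside C1 and O9, the two nitrone atoms that take up a new bond.

The forecaster reasoned that the trifluoromethyl group made the alkene poor in electrons. It reasoned that a nitrone richer in electrons would therefore help. The forecaster judged that cyclopropyl should be a somewhat stronger donor than ethyl through its bent bonds. It expected the two groups to take up similar room near N2. It reasoned that N2 would turn pyramidal as the bonds formed and that this would partly switch off the donation. The forecaster expected a marginally lower barrier for the cyclopropyl member, and it expected the two barriers to count as essentially the same.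

Unless the sentence names something else, read every energy as electronic energy at ωB97M-V/def2-TZVP on geometries from B3LYP-D3(BJ)/def2-SVP in the gas phase and every barrier as measured from the separated molecules. Each member's transition state is the exo one; the endo paths are not compared here. The blind forecast that the two barriers would come out about the same does not hold: the barrier in electronic energy above the separated molecules at ωB97M-V/def2-TZVP//B3LYP-D3(BJ)/def2-SVP in the gas phase for the ethyl member, 10.8 kcal/mol, is lower than that for the cyclopropyl member, 12.7 kcal/mol. On the size of the difference, the blind forecast of 0.5 kcal/mol for the gap between the two barriers in electronic energy above the separated molecules at ωB97M-V/def2-TZVP//B3LYP-D3(BJ)/def2-SVP in the gas phase came out 1.4 kcal/mol too small. In the calculation, the barrier in electronic energy above the separated molecules at ωB97M-V/def2-TZVP//B3LYP-D3(BJ)/def2-SVP in the gas phase of the cyclopropyl member lies 1.9 kcal/mol above that of the ethyl member.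

The transition states come next, and with them the bonds that start at the two neighbours of N2. The bond orders are of Wiberg's kind, in the IAO basis, at B3LYP-D3(BJ)/def2-SVP. The bond at the carbon neighbour is C1-C6, and the bond at the oxygen neighbour is O9-C8. C1-C6 and O9-C8 are about equally far along at the transition state of the ethyl member, and C1-C6 and O9-C8 are about equally far along at the transition state of the cyclopropyl member. Set side by side, the two members are about the same in the mean share of their change in bond order that the two forming bonds have made, the share of its change in bond order that C1-C6 has made, the share of its change in bond order that O9-C8 has made and the synchronicity, all at the transition state. On the position along the path, the transition state is early in both members. With the ring closed at the end of the step, the reaction energy in electronic energy between the separate, relaxed molecules of the two sides at ωB97M-V/def2-TZVP//B3LYP-D3(BJ)/def2-SVP in the gas phase for the ethyl member, -37.5 kcal/mol, and that for the cyclopropyl member, -36.8 kcal/mol, are about the same. The same two members also have barriers from the method behind the geometries: the barrier in electronic energy above the separated molecules at B3LYP-D3(BJ)/def2-SVP in the gas phase for the ethyl member, 4.8 kcal/mol, is lower than that for the cyclopropyl member, 7.3 kcal/mol.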